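In the pyrone `O=c1o[cH:8][cH:1][cH:9][c:6]1F`, C6 bears the fluorine and is bonded to the carbonyl carbon of the ring, while C8 bears a hydrogen and is bonded to the ring oxygen. The alkyne partner, here `[CH:2]#[C:7][Si](C)(C)C`, has its terminal hydrogen on C2 and its varied group on C7. For the trimethylsilyl member the reaction is drawn as `O=c1o[cH:8][cH:1][cH:9][c:6]1F.C[Si](C)(C)[C:7]#[CH:2]>>C[Si](C)(C)[C:7]1=[CH:2][C@H:8]2OC(=O)[C@:6]1(F)[CH:9]=[CH:1]2`. Two bonds form in every member, C6-C7 and C8-C2. The alkyne bond C7-C2 drops to a double bond, C6-C9 and C1-C8 drop to single bonds, and C9-C1 rises to a double bond. The varied group thus stands on the atom that bonds directly to the fluorine-bearing C6.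

The members differ only in what is attached to C7. In three of them a phenyl ring is attached there, with its substituent at the position opposite that attachment, as in `[CH:2]#[C:7]c1ccc(OC)cc1`, `[CH:2]#[C:7]c1ccc([N+](=O)[O-])cc1` and `[CH:2]#[C:7]c1ccc(C(F)(F)F)cc1`. In the other two a main-group atom is attached directly to C7: silicon in the trimethylsilyl member and boron in `C#CB(OC)OC`.

From these structures alone, the forecaster reasoned that the pyrone would pair best with alkynes that had a low empty pi orbital. It thought that the empty p orbital on boron would pull that level down sharply. The forecaster expected that the dimethoxyboryl member would have the lowest barrier. It expected that the 4-nitrophenyl member would come next and the 4-(trifluoromethyl)phenyl member after that. The methoxy group would donate into its ring and should weaken the match, placing the 4-methoxyphenyl member above both of those. The forecaster judged that the trimethylsilyl member would have the highest barrier, with weak electronic activation and a large group directly on C7.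

The calculation supplies the convention for what comes next: energies are given in electronic energy at ωB97M-V/def2-TZVP//B3LYP-D3(BJ)/def2-SVP in the gas phase, unless something else is named, and a barrier is counted from the separated molecules. Now the barriers. The blind forecast that the barriers would rise in the order the dimethoxyboryl member, the 4-nitrophenyl member, the 4-(trifluoromethyl)phenyl member, the 4-methoxyphenyl member and the trimethylsilyl member does not hold: in rising order of the barrier in electronic energy above the separated molecules at ωB97M-V/def2-TZVP//B3LYP-D3(BJ)/def2-SVP in the gas phase: the dimethoxyboryl member, 18.2 kcal/mol; the trimethylsilyl member, 19.3 kcal/mol; the 4-nitrophenyl member, 20.6 kcal/mol, and the 4-(trifluoromethyl)phenyl member, 20.7 kcal/mol, and the 4-methoxyphenyl member, 20.7 kcal/mol, about the same. The spread among the five amounts to a range of 2.5 kcal/mol between the lowest and the highest value of the barrier in electronic energy above the separated molecules at ωB97M-V/def2-TZVP//B3LYP-D3(BJ)/def2-SVP in the gas phase in the series. Beside it stands a range of 2.4 kcal/mol between the lowest and the highest value of the barrier in electronic energy above the separated molecules at B3LYP-D3(BJ)/def2-SVP in the gas phase in the series.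

Now the reaction energies. In rising order of the reaction energy in electronic energy between the separate, relaxed molecules of the two sides at ωB97M-V/def2-TZVP//B3LYP-D3(BJ)/def2-SVP in the gas phase: the 4-(trifluoromethyl)phenyl member, -39.6 kcal/mol, and the 4-methoxyphenyl member, -39.5 kcal/mol, and the 4-nitrophenyl member, -39.5 kcal/mol, about the same; the dimethoxyboryl member, -36.8 kcal/mol, and the trimethylsilyl member, -36.5 kcal/mol, about the same. Does the reaction energy go along with the barrier here? Among the five members, in every pair that differs in both, the lower barrier in electronic energy above the separated molecules at ωB97M-V/def2-TZVP//B3LYP-D3(BJ)/def2-SVP in the gas phase goes with the higher reaction energy between the separate, relaxed molecules of the two sides; in one further pair the barrier differs though the reaction energy does not.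

The geometry of the transition state comes next, one forming bond at a time. In rising order of the length of C8-C2 at the transition state: the 4-(trifluoromethyl)phenyl member, 1.97 Å, and the 4-methoxyphenyl member, 1.97 Å, and the 4-nitrophenyl member, 1.97 Å, and the dimethoxyboryl member, 1.98 Å, about the same; the trimethylsilyl member, 2.06 Å. The other new bond shows C6-C7 measuring 2.43 Å at the transition state of the trimethylsilyl member and C6-C7 measuring 2.51 Å at the transition state of the dimethoxyboryl member. The three aryl alkynes show C6-C7 measuring 2.65 Å at the transition state of the 4-methoxyphenyl member, C6-C7 measuring 2.62 Å at the transition state of the 4-nitrophenyl member and C6-C7 measuring 2.60 Å at the transition state of the 4-(trifluoromethyl)phenyl member. Does the C6-C7 distance go along with the barrier? Among the five members, in six of the seven pairs that differ in both, the lower barrier in electronic energy above the separated molecules at ωB97M-V/def2-TZVP//B3LYP-D3(BJ)/def2-SVP in the gas phase goes with the shorter C6-C7 distance at the transition state, in the other one with the longer.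

Bond orders offer a second view of the same two bonds, and bond orders are Wiberg bond orders in the IAO basis, at B3LYP-D3(BJ)/def2-SVP. C6-C7 has made 26% of its change in bond order at the transition state of the trimethylsilyl member, while C8-C2 has made 42% of its change in bond order. C6-C7 has made 16% of its change in bond order at the transition state of the 4-methoxyphenyl member, while C8-C2 has made 48% of its change in bond order. For the boron compound, C8-C2 is further along than C6-C7 at the transition state of the dimethoxyboryl member. Across the series, the transition state is early in all five members.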